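Exam question: what path leads from the two molecules below to the drawn ring, where does its transition state lie, and how do the two new bonds share the path?

The answer starts at the reactant end of the path, where two separate molecules stand and each bond is as drawn on the left: `CC(Cl)=[C:8]=[O:4].C[C:9](F)=[C:2]=O>>C/C(Cl)=[C:8]1/[O:4][C:2](=O)[C@:9]1(C)F`. In the first molecule, C8 is doubly bonded to O4 and also to the carbon that bears chlorine and a methyl group. In the second, C9 bears fluorine and a methyl group and is doubly bonded to C2, which in turn is doubly bonded to its own oxygen.

On the right, one molecule holds a four-membered ring. Read around it, the ring runs C8, O4, C2, C9 and back to C8. Two bonds form, C9-C8 and C2-O4. C9-C2 drops to a single bond, and C8-O4 drops to a single bond. C8 keeps its double bond to the carbon bearing chlorine, and C2 keeps its double bond to the oxygen outside the ring. Fluorine and the second methyl group stay on C9, which becomes a ring carbon with four single bonds.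

The step drawn here, read from left to right, is a [2+2] cycloaddition of two ketenes to a 4-alkylidene beta-lactone (the diketene type).

Two things are open. Where on the path does the transition state lie? And do C9-C8 and C2-O4 change together, or one after the other?

Now the energies and the bonds. What follows is electronic energy at B3LYP-D3(BJ)/def2-SVP in the gas phase wherever nothing else is named, with each barrier counted from the complex of the two partners. The charges are IAO charges and the bond orders are of Wiberg's kind, in the IAO basis.

The molecule to look at is the one at the top of the climb, with attention on two distances: C9 to C8, and C2 to O4. As for the place of that top on the path, the transition state lies at 27% of the stretch of the path in which the bonds change. At 27% of the stretch of the path in which the bonds change the electronic energy at B3LYP-D3(BJ)/def2-SVP in the gas phase is 15.3 kcal/mol above the complex of the two partners, with C9-C8 at 1.99 Å (bond order 0.39), C2-O4 at 2.43 Å (0.11). Judged by how far the bond changes have come, the transition state is early. Which of the two new bonds stands further along at this saddle point? C9-C8 is further along than C2-O4 at the transition state.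

The climb to the saddle point comes out as a 15.3 kcal/mol barrier in electronic energy above the complex of the two partners at B3LYP-D3(BJ)/def2-SVP in the gas phase. Beside it stands a 16.1 kcal/mol barrier in electronic energy above the complex of the two partners at ωB97M-V/def2-TZVP//B3LYP-D3(BJ)/def2-SVP in the gas phase.

Next, look at the ring itself, with C2 and O4 as the pair to watch, at a point beyond the saddle. At 76% of the stretch of the path in which the bonds change the electronic energy at B3LYP-D3(BJ)/def2-SVP in the gas phase is 15.6 kcal/mol below the complex of the two partners, with C9-C8 at 1.54 Å (bond order 0.90), C2-O4 at 1.60 Å (0.73). At 76% of that stretch the path is not yet at its end: the energy there lies 25.6 kcal/mol above the minimum at the product end of the path. For the whole step, the calculation finds a reaction energy in electronic energy between the minima at the two ends of the path at B3LYP-D3(BJ)/def2-SVP in the gas phase that comes to -41.2 kcal/mol.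

How do the two new bonds share the path? The path has a single stage. C9-C8 reaches half of its change at 32% of the stretch of the path in which the bonds change, and C2-O4 reaches half of its change at 61% of that stretch. As for the sequence, along the path C2-O4 lags behind C9-C8.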